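Let us start from what is drawn. The first molecule, `[O-:3][N+:8]#[C:7]Cl`, is a chain of three reacting atoms, O3, N8 and C7, with a formal negative charge on O3, a formal positive charge on N8, and a chlorine on C7. The second, `[CH2:4]=[C:9](F)C(=O)OC`, has a double bond between C4 and C9. C4 is a plain methylene end, while C9 carries both a fluorine and the methyl ester group. In the product `COC(=O)[C@:9]1(F)[CH2:4][C:7](Cl)=[N:8][O:3]1` a ring of five atoms has closed. C7-C4 forms and O3-C9 forms, so C9 ends up bearing oxygen, fluorine, the ester group and the ring methylene.

How high is the climb? The forecaster reasoned that this three-atom partner is reactive and that the ester group should help the alkene to take it up. It thought that the chlorine would keep the reactivity high. It expected the fluorine and the ester group on C9 to cost something at the carbon that receives O3. On the energy of reaction, the forecaster argued that trading two pi bonds for two sigma bonds should release much energy, and that the loss of the drawn charge separation would add to it.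

Now we need a convention: barriers are counted from the separated molecules; unless something else is named they are given in electronic energy, in the gas phase, at ωB97M-V/def2-TZVP//B3LYP-D3(BJ)/def2-SVP. With that fixed, we write on the board a 7.6 kcal/mol barrier in electronic energy above the separated molecules at ωB97M-V/def2-TZVP//B3LYP-D3(BJ)/def2-SVP in the gas phase. On the height of the saddle point, the blind forecast of 13.0 kcal/mol for the barrier in electronic energy above the separated molecules at ωB97M-V/def2-TZVP//B3LYP-D3(BJ)/def2-SVP in the gas phase came out 5.4 kcal/mol too high. The blind forecast of -50.0 kcal/mol for the reaction energy in electronic energy between the separate, relaxed molecules of the two sides at ωB97M-V/def2-TZVP//B3LYP-D3(BJ)/def2-SVP in the gas phase came out 15.0 kcal/mol too high.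

The same saddle point can be quoted in other kinds of energy, and we go through them in turn. With the vibrations' lowest level included, going from electronic energy to electronic energy with zero-point energy at B3LYP-D3(BJ)/def2-SVP in the gas phase moves the barrier, counted from the separated molecules, by 0.7 kcal/mol, which counts as about the same. One step on, going from electronic energy to enthalpy at B3LYP-D3(BJ)/def2-SVP in the gas phase moves the barrier, counted from the separated molecules, by 0.1 kcal/mol, which counts as about the same. Then comes the free energy, where the calculation has a 20.9 kcal/mol barrier in free energy (harmonic, 1 atm) above the separated molecules at ωB97M-V/def2-TZVP//B3LYP-D3(BJ)/def2-SVP in the gas phase. Treating the low modes differently, we get a 20.5 kcal/mol barrier in free energy (low modes after Grimme, 1 atm) above the separated molecules at ωB97M-V/def2-TZVP//B3LYP-D3(BJ)/def2-SVP in the gas phase. The standard state of a free energy is the agreed concentration or pressure at which every species is counted, and for dissolved species the convention is one mole per litre. Changing to that state with the harmonic treatment leaves us with a 19.0 kcal/mol barrier in free energy (harmonic, 1 M) above the separated molecules at ωB97M-V/def2-TZVP//B3LYP-D3(BJ)/def2-SVP in the gas phase.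

Last, we change the level of theory and nothing else: keeping the structures of the saddle point and of the minima on both sides as B3LYP-D3(BJ)/def2-SVP gave them, the barrier in electronic energy above the separated molecules in the gas phase is 2.4 kcal/mol at B3LYP-D3(BJ)/def2-SVP, 7.6 kcal/mol at M06-2X/6-311+G(d,p), 10.4 kcal/mol at M06-2X/def2-TZVP, 9.5 kcal/mol at ωB97X-D/def2-TZVP and 7.6 kcal/mol at ωB97M-V/def2-TZVP.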